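Follow the ketene `O=C=C(F)F` and the alkyne `CC(C)C#CC(F)(F)F` along the path to the cyclobutenone `CC(C)C1=C(C(F)(F)F)C(F)(F)C1=O`, and state the barrier and the order in which the new bonds change.

At the reactant end there are two separate molecules, and the reaction as drawn is `O=[C:6]=[C:7](F)F.CC(C)[C:8]#[C:2]C(F)(F)F>>CC(C)[C:8]1=[C:2](C(F)(F)F)[C:7](F)(F)[C:6]1=O`. In the ketene, C6 carries the oxygen and is doubly bonded to C7, which carries two fluorines. In the alkyne, C8 carries the isopropyl group, C2 carries the trifluoromethyl group, and a triple bond joins these two carbons. The drawing asks for two new bonds: C7-C2 forms and C6-C8 forms. The product has a four-membered ring. Read around that ring, the atoms run C8, C2, C7, C6, and C6 closes back onto C8. Within the ring, C7-C6 drops to a single bond, and C8-C2 is a double bond where the alkyne has a triple one. The oxygen stays on C6 as a carbonyl group, the fluorines stay on C7, and each of the two substituents of the alkyne stays on its carbon.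

The step drawn here, read from left to right, is a [2+2] cycloaddition of a ketene with an alkyne to a cyclobutenone.

The drawing gives the bonds, and the calculation has to give the rest. Unless something else is named, an energy here is an electronic energy at B3LYP-D3(BJ)/def2-SVP in the gas phase and a barrier is counted from the complex of the two partners. Likewise, by bond order is meant the Wiberg bond order in the IAO basis, by charge the IAO charge.

On the computed path the atoms to look at are C7 with C2 and C6 with C8, and at 1% of the stretch of the path in which the bonds change, the electronic energy at B3LYP-D3(BJ)/def2-SVP in the gas phase is 6.8 kcal/mol above the complex of the two partners, with C7-C2 at 2.87 Å (bond order 0.02), C6-C8 at 2.38 Å (0.09).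

Where does the transition state lie? The transition state lies at 16% of the stretch of the path in which the bonds change.

How high is it? The calculation gives a barrier of 10.8 kcal/mol in electronic energy above the complex of the two partners at B3LYP-D3(BJ)/def2-SVP in the gas phase. Beside it stands a barrier of 13.4 kcal/mol in electronic energy above the complex of the two partners at ωB97M-V/def2-TZVP//B3LYP-D3(BJ)/def2-SVP in the gas phase.

How far have the two new bonds come at that saddle point? The two forming bonds have made 23% of their change in bond order at the transition state, on average: by that measure (under 40% early, over 60% late) it is early; where it lies on the way, in per cent of the stretch, is another measure.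

Which of them has come further there? At the transition state, C7-C2 is less advanced than C6-C8.

Do the two bonds change together or one after the other? Along the path C7-C2 lags behind C6-C8.

By which point has each of them come halfway? C6-C8 has made half of its change by 20% of the stretch of the path in which the bonds change, and C7-C2 has made half of its change by 65% of that stretch.

The path runs in two stages through a single transition state, with no minimum between them.

C6-C8 and C7-C2 are the bonds to read again at the next point of the path.

At 25% of the stretch of the path in which the bonds change, the electronic energy at B3LYP-D3(BJ)/def2-SVP in the gas phase is 9.0 kcal/mol above the complex of the two partners, with C7-C2 at 2.66 Å (bond order 0.21), C6-C8 at 1.66 Å (0.64). At 25% of that stretch the path is not yet at its end: the energy there lies 77.4 kcal/mol above the minimum at the product end of the path. The step carries a reaction energy of -68.4 kcal/mol in electronic energy between the minima at the two ends of the path at B3LYP-D3(BJ)/def2-SVP in the gas phase.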